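Notes to self on the cycloaddition `[N-:9]=[N+:2]=[O:1].CC(=O)[C:8]1=[CH:6]C(=O)C=CC1=O>>CC(=O)[C@:8]12C(=O)C=CC(=O)[C@H:6]1[N:9]=[N:2][O:1]2`. Start with what is drawn. The three-atom partner `[N-:9]=[N+:2]=[O:1]` is a chain with N9 at one end, N2 in the middle and O1 at the other end; N9 carries the formal negative charge and N2 the positive one. The other partner `CC(=O)[C:8]1=[CH:6]C(=O)C=CC1=O` is a six-membered ring with two ring carbonyl groups and two ring double bonds. The double bond that reacts is C8-C6. C8 bears the acetyl group and sits next to one ring carbonyl; C6 bears a hydrogen and sits next to the other ring carbonyl. So the two ends of the reacting double bond differ in what they carry.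

In the product `CC(=O)[C@:8]12C(=O)C=CC(=O)[C@H:6]1[N:9]=[N:2][O:1]2` a new five-membered ring is fused onto the old six-membered one. Two bonds form: O1-C8 forms at the acetyl-bearing carbon, and N9-C6 forms at the carbon with the hydrogen. C8-C6 drops to a single bond, and so does N2-O1. C8 ends up with four non-hydrogen neighbours, among them O1 and the acetyl carbon. The reacting atoms form a ring of five atoms at the transition state, and a carbonyl group conjugated with the reacting C8-C6 double bond is s-cis to that bond.

Questions to carry along the path. Where do the two new contacts stand on the way up, and what is the energy there? How high is the top, and where in the stretch of bond change does it lie? Do O1-C8 and N9-C6 change together or one after the other? Where do they stand near the product end?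

Two conventions go down once. For the bonds, bond orders are Wiberg bond orders in the IAO basis. For the energies, unless something else is named, an energy here is an electronic energy at B3LYP-D3(BJ)/def2-SVP in the gas phase, and a barrier is counted from the complex of the two partners.

On the reactant side, the things to look at are the two contacts between the partners, oxygen to the acetyl-bearing carbon and nitrogen to the hydrogen-bearing carbon: at 24% of the stretch of the path in which the bonds change the electronic energy at B3LYP-D3(BJ)/def2-SVP in the gas phase is 22.6 kcal/mol above the complex of the two partners, with O1-C8 at 2.29 Å (bond order 0.12), N9-C6 at 2.16 Å (0.20).

Next is the top itself. As for its place, the transition state comes at 50% of the stretch of the path in which the bonds change. The computed path has a 29.6 kcal/mol barrier in electronic energy above the complex of the two partners at B3LYP-D3(BJ)/def2-SVP in the gas phase. A single-point energy on the same geometries gives a 33.1 kcal/mol barrier in electronic energy above the complex of the two partners at ωB97M-V/def2-TZVP//B3LYP-D3(BJ)/def2-SVP in the gas phase.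

Now the sequence question for the two new bonds. In the calculation, along the path O1-C8 lags behind N9-C6. On the number of stages, along the path the bonds change in one stage.

What remains is the product end, where the same two contacts are worth checking again alongside the energy: at 96% of the stretch of the path in which the bonds change the electronic energy at B3LYP-D3(BJ)/def2-SVP in the gas phase is 13.7 kcal/mol above the complex of the two partners, with O1-C8 at 1.57 Å (bond order 0.81), N9-C6 at 1.51 Å (0.93).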